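At the reactant end of the path, before any bond has started to change, the molecule is an open chain of six carbons with a methyl group on one end and a ketene on the other. Written out with its labels, the step is `C/[CH:7]=[CH:2]/[CH:5]=[CH:9]\[C:8](Cl)=[C:3]=O>>C[C@H:7]1[CH:2]=[CH:5][CH:9]=[C:8](Cl)[C:3]1=O`. As drawn, from left to right, this step is a six-electron ring closure of a dienylketene to a cyclohexa-2,4-dienone.

Walk along the reactant from the methyl end. The methyl group sits on C7, which also carries one hydrogen and is double-bonded to C2. C2 is singly bonded to C5, C5 is double-bonded to C9, and C9 is singly bonded to C8. C8 carries the chlorine and is double-bonded to C3, and C3 is double-bonded to the oxygen; those two carbons and the oxygen are the ketene. C2, C5 and C9 each carry one hydrogen. The double bond between C7 and C2 is drawn with the methyl group and C5 on opposite sides. The double bond between C5 and C9 is drawn with C2 and C8 on the same side.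

Now for the bench chemist's question of what has to change. The two ends of the chain have to join. C3-C7 forms, and that one new bond closes a ring of six carbons. Nothing is lost from the molecule and nothing comes in, so the product is an isomer of the reactant. No bond breaks outright; the rest is a reshuffling of double bonds along the chain. C2-C7 drops to a single bond. C5-C2 rises to a double bond. C9-C5 drops to a single bond. C8-C9 rises to a double bond. C3-C8 drops to a single bond. The carbon-oxygen double bond is drawn alike on both sides and ends up as the ring carbonyl at C3.

The reacting atoms carry different things. C3, the ketene carbon, has the oxygen and sits next to the chlorine-bearing C8. C7, at the other end, has the methyl group and a hydrogen. In the product, C7 is a ring carbon with four single bonds, drawn as a stereocentre, and it stands between C2 and the carbonyl carbon C3. The chlorine stays on C8, now a ring alkene carbon next to the carbonyl.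

Energies are electronic, at B3LYP-D3(BJ)/def2-SVP in the gas phase, counted from the minimum at the reactant end of the path; how far a bond has come means the share made of its change in Wiberg bond order between the path's two ends. The barrier comes to 2.6 kcal/mol, the reaction energy to -33.6 kcal/mol. The saddle point in numbers: C3-C7 2.29 Å (bond order 0.23). At the saddle point the forming bond has come 21% of its way; its class, 176 steps computed alike, has a median of 26%, with eight of ten from 24% to 29%: this step lies under the lower end of that span. Halved at the median of their reaction energies, -29.4 kcal/mol, these steps show a median of 25% at the saddle points of the more downhill half and of 28% in the other half: in this class the bonds have come less far at the saddle points of the more downhill steps; this step is of the more downhill half. Three classes computed alike, in the order of their median reaction energies, each with that median and with the median of how far the bonds have come at its saddle points: 263 steps of the kind a 1,3-dipolar cycloaddition of an azomethine ylide to an alkene: -43.1 kcal/mol, 26%; this step's own class, 176 steps: -29.4 kcal/mol, 26%; 35 steps of the kind a [2+2] cycloreversion of a cyclobutanone to a ketene and an alkene: +22.7 kcal/mol, 52%. A next step of this step's class has 3 points to allow for around the class's median: eight of ten or more of its steps keep within that; less far the more downhill that next step is.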